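`C1COC([CH2:6][N+:3]#[C-:5])O1`

Two bonds are at stake: C6-C5 forms, and C6-N3 breaks. Everything else in the drawing stays as it is, and that claim can be checked against the structures themselves.

The reactant is `C1COC([CH2:6][N+:3]#[C-:5])O1`. A five-membered ring holds two oxygen atoms, and the ring carbon between those oxygens carries the methylene carbon C6. C6 is bonded to N3, N3 carries a formal positive charge and is triply bonded to C5, and C5 is the terminal atom with a formal negative charge. The product is `C1COC([CH2:6][C:5]#[N:3])O1`. The ring is unchanged, and C6 is now attached to C5, with N3 at the outer end of the triple bond and no formal charges left. So the two-atom unit keeps its triple bond and changes the atom by which it holds on to C6.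

What has to be known before this can be called understood? How far apart do C6 and C5 stand at a given point of the path, and what is left of C6-N3 there? Where along the bond changes does the transition state lie? How high is it? Does the rearrangement pass through a resting place on the way?

Two conventions come before any number. For the bonds, bond orders are Wiberg bond orders in the IAO basis and charges are IAO charges. For the energies, unless something else is named, an energy here is an electronic energy at B3LYP-D3(BJ)/def2-SVP in the gas phase, and a barrier is counted from the minimum at the reactant end of the path.

Start on the reactant side of the path and look at the triangle made by C6, N3 and C5. The calculation finds that at 27% of the stretch of the path in which the bonds change the electronic energy at B3LYP-D3(BJ)/def2-SVP in the gas phase is 33.2 kcal/mol above the minimum at the reactant end of the path, with C6-C5 at 2.05 Å (bond order 0.20), C6-N3 at 1.59 Å (0.79).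

The next thing to ask is where each of the two bonds reaches its midpoint. For the bond to nitrogen, C6-N3 is half changed at 52% of the stretch of the path in which the bonds change. For the bond to carbon, C6-C5 is half changed at 57% of that stretch.

Now the saddle point itself, and again the two distances from C6 are what to watch. In the optimised path the transition state comes at 57% of that stretch, and at 57% of the stretch of the path in which the bonds change the electronic energy at B3LYP-D3(BJ)/def2-SVP in the gas phase is 44.7 kcal/mol above the minimum at the reactant end of the path, with C6-C5 at 1.80 Å (bond order 0.54), C6-N3 at 1.85 Å (0.45). As for a verdict on its position, judged by how far the bond changes have come, the transition state is central.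

How high is the top? The path's own answer is a barrier of 44.7 kcal/mol in electronic energy above the minimum at the reactant end of the path at B3LYP-D3(BJ)/def2-SVP in the gas phase. A sceptic wants a second opinion on the same geometries, and single-point energies yield a barrier of 39.4 kcal/mol in electronic energy above the minimum at the reactant end of the path at ωB97M-V/def2-TZVP//B3LYP-D3(BJ)/def2-SVP in the gas phase.

Is there a stop between the two ends? On that count the path runs in one stage.

What remains is the far end of the bond changes, where the question is what holds C6 and how distant N3 has become: at 100% of the stretch of the path in which the bonds change the electronic energy at B3LYP-D3(BJ)/def2-SVP in the gas phase is 17.3 kcal/mol above the minimum at the reactant end of the path, with C6-C5 at 1.53 Å (bond order 0.98), C6-N3 at 2.24 Å (0.06).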